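`C[Se@:2](=[O:7])[CH2:4][CH2:9]c1cccc(F)c1`

H9-O7 has to form, H9-C9 and C4-Se2 have to break, Se2-O7 drops to a single bond, and C9-C4 rises to a double bond, in this reaction: `C[Se@:2](=[O:7])[CH2:4][CH2:9]c1cccc(F)c1>>C[Se:2][OH:7].Fc1cccc([CH:9]=[CH2:4])c1`. The step drawn here, read from left to right, is a selenoxide syn elimination.

The starting material is `C[Se@](=O)CCc1cccc(F)c1`, and with its labels it reads `C[Se@:2](=[O:7])[CH2:4][CH2:9]c1cccc(F)c1`. Se2 carries three groups as drawn: a methyl group, the oxygen O7 on a double bond, and the two-carbon chain through C4. The selenium is drawn as a stereocentre, with its configuration specified. C4 is a methylene carbon, joined to Se2 and to C9, and its other two bonds go to hydrogen. C9 is the neighbouring carbon along the chain, also a methylene, and it carries H9, a second hydrogen and the benzene ring. That ring has one fluorine, meta to the ring carbon joined to C9, and none of the ring's bonds stands among those that change. The hydrogen H9 therefore starts on the carbon next to the one bound to selenium, and the oxygen that receives it sits on that same selenium, all within one molecule.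

Two molecules come out of the one. `C[Se:2][OH:7]` holds the selenium, which now bears the methyl group and O7, with the former H9 on O7. `[CH2:4]=[CH:9]c1cccc(F)c1` is the alkene, with its new double bond between C4 and C9; C9 bears the fluorinated ring and C4 is a methylene end.

Gas phase, electronic energies, barriers from the reactant at its lowest located minimum; the geometries come from B3LYP-D3(BJ)/def2-SVP. 18.3 kcal/mol at B3LYP-D3(BJ)/def2-SVP, 24.6 kcal/mol at ωB97M-V/def2-TZVP: this step's barrier moves by +6.3 kcal/mol between the two. The class's own record, 57 steps computed alike: a median move of +7.7 kcal/mol, eight of ten from +6.2 kcal/mol to +8.8 kcal/mol: this step lies inside that span. For a next step of this class computed alike: add the class's median to the barrier at B3LYP-D3(BJ)/def2-SVP and allow for 1.5 kcal/mol: in eight of ten or more of these steps the sum lay that near the barrier at ωB97M-V/def2-TZVP. This step's own sum, 26.0 kcal/mol, misses its barrier at ωB97M-V/def2-TZVP by 1.4 kcal/mol: within the allowance; with nothing added the two barriers lie 6.3 kcal/mol apart; this step is itself among the 57 steps counted.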